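`C=C[N@H+:2]([O-:1])[CH2:9]C`

Three atoms react here, and the drawing shows what each one carries. N2 bears a vinyl group, one hydrogen, the oxygen O1 and the methylene carbon C9 of an ethyl group: `C=C[N@H+:2]([O-:1])[CH2:9]C>>C=C[NH:2][O:1][CH2:9]C`. The class of this step gathers steps that start from one molecule, drawn from a public data set and recomputed at one level, in each of which, as here, a carbon-oxygen bond forms and a carbon-nitrogen bond breaks. Of a structure only the changing bonds, and which of them have an atom in common, decide on membership; 10 non-hydrogen atoms is the largest member's size.

What kind of molecule is the reactant? It is a single open-chain molecule, neutral overall, with two formal charges on neighbouring atoms: plus on N2, minus on O1. The four groups on N2 are all different, and N2 is drawn as a stereocentre with a defined configuration.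

What surrounds each reacting atom? O1 is a terminal oxygen, bonded to N2 alone. C9 carries two hydrogens and a methyl group, and its fourth bond goes to N2. The vinyl group has its double bond starting at the carbon bonded to N2.

Which bonds change? C9-N2 breaks and C9-O1 forms, in the same step. The two changing bonds share C9, which exchanges N2 for O1 as its partner. O1 and C9 are each bonded to N2 in the reactant, which places them two bonds apart.

What is new in the product? The new bond is C9-O1, and an ethoxy group now stands on N2. O1 bears both N2 and C9, N2 keeps its hydrogen and its vinyl group, and neither atom carries a formal charge.

Measured from the minimum at the reactant end of the path, the two barriers share one level, B3LYP-D3(BJ)/def2-SVP, which also gave geometries and harmonic frequencies; the gas counts as ideal, 1 atm, 298.15 K; in this class one molecule passes through the saddle point. The Gibbs free energy of activation is the electronic barrier plus the changes in zero-point energy and thermal enthalpy, plus the entropy term, which is minus the temperature times the change in entropy. In free energy the barrier of this step reads 51.1 kcal/mol, in electronic energy 54.1 kcal/mol: they differ by the correction, -3.0 kcal/mol. The entropy term alone comes to -0.7 kcal/mol: a single molecule keeps its translation and nearly all its rotation on the way to the saddle point.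

-2.3 kcal/mol is the median correction over 137 of the class's steps, and -3.4 kcal/mol to -0.6 kcal/mol holds four in five of them; the step told here lies inside that range. The rule to carry over: electronic barrier less 2.3 kcal/mol gives the barrier in free energy, within 1.7 kcal/mol for at least four in five counted steps. The rule's answer for this step is 51.8 kcal/mol, the calculated barrier 51.1 kcal/mol; they part by 0.7 kcal/mol: inside the margin.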